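On seeing `C/[N+:1]([CH2-:4])=[CH:6]/c1ccc(F)cc1.FC(F)(F)[C:3]#[CH:5]>>C[N:1]1[CH2:4][CH:5]=[C:3](C(F)(F)F)[C@H:6]1c1ccc(F)cc1`, the forecaster pictured a three-atom piece adding across a triple bond to close a five-membered ring.

As drawn, from left to right, this step is a 1,3-dipolar cycloaddition of an azomethine ylide to an alkyne.

Partner A is `[CH2-:4]/[N+:1](C)=[CH:6]\c1ccc(F)cc1`, which bears N1, C4 and C6, and partner B is `[CH:5]#[C:3]C(F)(F)F`, which bears C3 and C5.

The ring as drawn holds N1, C4, C5, C3 and C6. N1 carries a methyl group and sits between C4 and C6. C6 bears the fluorinated aryl ring, C3 bears the trifluoromethyl group, and C5 keeps its hydrogen. Two bonds form, C6-C3 and C4-C5, and no bond breaks.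

The forecaster reasoned that a step that only forms new bonds should release a great deal of energy. It expected the transition state to sit early on the path. The forecaster argued that the aryl ring on C6 would spread charge away from that end, which should leave the largest donor amplitude on the unsubstituted carbon C4. It reasoned that the trifluoromethyl group should make the alkyne electron-poor and gather acceptor amplitude on the terminal carbon C5. The forecaster concluded that C4 approaching C5 should be the main interaction. It thought the aryl group on C6 and the trifluoromethyl group on C3 would also get in each other's way at the same end. It expected C4-C5 to be the closer contact at the transition state and C6-C3 to stay notably longer. For the barrier, the forecaster reasoned that a reactive ylide and a lowered acceptor level on the alkyne should help. It thought an alkyne would be a stiffer partner than an alkene, and it expected the ylide to give up some delocalization into the aryl ring. The forecaster weighed these points against each other to reach its figure.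

Start with the new bond at the aryl end. In the calculation the finished ring has C6-C3 measuring 1.52 Å at the product end of the path. The optimised saddle point, which has a single imaginary frequency of 198i cm-1, shows C6-C3 measuring 2.66 Å at the transition state. The forecast of 2.55 Å for C6-C3 is 0.11 Å shorter than the calculated value and counts as a hit.

Across the ring, the product has C4-C5 measuring 1.50 Å at the product end of the path, and the saddle point has C4-C5 measuring 2.52 Å at the transition state. The forecast of 2.25 Å for C4-C5 is 0.27 Å shorter than the calculated value.

Side by side, C6-C3 at the transition state, 2.66 Å, is longer than C4-C5, 2.52 Å. In the motion that carries the saddle point toward the ring, of the stretching of the two forming bonds in the imaginary mode, C4-C5 makes up 68%.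

Now the energy, and first its terms: unless something else is named, an energy here is an electronic energy at ωB97M-V/def2-TZVP on geometries from B3LYP-D3(BJ)/def2-SVP in the gas phase and a barrier is counted from the separated molecules. Bending the two molecules into shape has a price, and here the electronic distortion energy of partner A at B3LYP-D3(BJ)/def2-SVP in the gas phase, 3.4 kcal/mol, is smaller than that of partner B, 5.6 kcal/mol. Opposite that price stands an electronic interaction energy of -15.6 kcal/mol between the two distorted partners at the transition state at B3LYP-D3(BJ)/def2-SVP in the gas phase. Starting from the bound pair, the climb comes out as a barrier of 2.4 kcal/mol above the complex of the two partners, in electronic energy at ωB97M-V/def2-TZVP//B3LYP-D3(BJ)/def2-SVP in the gas phase. Starting from the molecules apart, the calculation has a barrier of -3.8 kcal/mol above the separated molecules, in electronic energy at ωB97M-V/def2-TZVP//B3LYP-D3(BJ)/def2-SVP in the gas phase. The blind forecast of 10.0 kcal/mol for the barrier in electronic energy above the separated molecules at ωB97M-V/def2-TZVP//B3LYP-D3(BJ)/def2-SVP in the gas phase lies 13.8 kcal/mol over the calculated value. The minus sign means that the saddle point lies below the separated molecules, which first bind to a complex 6.2 kcal/mol below them.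

Over the whole step, the calculation has a reaction energy that comes to -94.2 kcal/mol between the separate, relaxed molecules of the two sides, in electronic energy at ωB97M-V/def2-TZVP//B3LYP-D3(BJ)/def2-SVP in the gas phase.

How far have the bonds come at the saddle point? By bond order is meant the Wiberg bond order in the IAO basis, by charge the IAO charge, at B3LYP-D3(BJ)/def2-SVP. The two new contacts show C6-C3 with a bond order of 0.13 at the transition state and C4-C5 with a bond order of 0.19. The bonds already present among the reacting atoms stand as C6-N1 with a bond order of 1.32, C3-C5 with a bond order of 2.66 and C4-N1 with a bond order of 1.35. C6-C3 has covered 11% of the way to its product bond order, and C4-C5 has covered 16% of the way to its product bond order. On average the two forming bonds stand at 13% of their change in bond order. The blind forecast that the transition state would be early holds: the transition state is early.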